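Two bonds have to be made in `[N-:5]=[N+:4]=[O:9].CC(C)N1C(=O)[CH:1]=[CH:2]C1=O>>CC(C)N1C(=O)[C@@H:1]2[O:9][N:4]=[N:5][C@@H:2]2C1=O`: O9-C1 and N5-C2. The step drawn here, read from left to right, is a 1,3-dipolar cycloaddition of nitrous oxide to an alkene. No pair of atoms joined on the left comes apart on the right: O9-N4 drops to a single bond, and C1-C2 drops to a single bond. The left side holds two separate molecules. One is nitrous oxide, a chain of three atoms with N4 in the middle and N5 and O9 at its ends, drawn with a positive formal charge on N4 and a negative one on N5. The other is a maleimide, a five-membered imide ring with an isopropyl group on its nitrogen and with C1 and C2 as the two alkene carbons of that ring. Each of C1 and C2 carries one of the two imide carbonyl groups. The two carbons are equivalent as drawn, so placing O9 on C1 and N5 on C2 tells them apart by label alone. The right side holds one bicyclic molecule, in which a new five-membered ring of C1, O9, N4, N5 and C2 shares the C1-C2 edge with the imide ring. The formal charges on N4 and N5 are absent from this side. C1 and C2 are stereocentres here, each drawn with a defined configuration. In this class two molecules become one; the level is B3LYP-D3(BJ)/def2-SVP in the gas phase, for geometries and harmonic frequencies too; both reaction energies are taken between the separate, relaxed molecules of the two sides, the reactant side's energy being taken off the product side's; free energies are for ideal gases at 298.15 K, each species at 1 atm. This step's reaction energy: -3.3 kcal/mol in electronic energy, 10.7 kcal/mol in free energy; the correction is +14.0 kcal/mol. By itself the entropy term is +12.3 kcal/mol: of two molecules' translation and rotation only one molecule's is left in the product; the remaining +1.7 kcal/mol of the correction comes from zero-point energy and thermal enthalpy. For the 22,021 computed steps of whatever class in which two molecules become one, the largest with 28 non-hydrogen atoms, the median correction is +18.1 kcal/mol, four in five from +16.1 kcal/mol to +19.7 kcal/mol; for a similar step of a class not counted here: add 18.1 kcal/mol to its electronic reaction energy; margin 2.0 kcal/mol. That count is mostly of cycloadditions, though, and a whole class of any kind can lie outside its margin, often at about 15 kcal/mol. Set apart as this class, 152 counted steps show a median correction of +14.3 kcal/mol, with +13.6 kcal/mol to +15.3 kcal/mol for four in five; this step's own correction lies inside that range. Knowing the class sharpens the estimate: add 14.3 kcal/mol to the electronic reaction energy of a further step to reach the one in free energy, margin 1.0 kcal/mol, as far as that range reaches from the median; it is the correction's spread that the margin measures: how accurate the reaction energy is at this level is another matter. Worked on this step, the rule by the count of molecules gives 14.8 kcal/mol; computed: 10.7 kcal/mol; 4.1 kcal/mol apart, outside the count's margin of 2.0 kcal/mol. With the class's median instead, -3.3 kcal/mol plus 14.3 kcal/mol makes 11.0 kcal/mol, 0.3 kcal/mol away from the computed 10.7 kcal/mol, inside the class's margin of 1.0 kcal/mol; on this step the class's rule is the closer of the two.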